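`C[n:6]1[n:9][n:2][c:5](-c2ccc(-c3ccccn3)o2)[n:7]1`

C5-N2 and N6-N9 are the two bonds that have to break in `C[n:6]1[n:9][n:2][c:5](-c2ccc(-c3ccccn3)o2)[n:7]1>>C[N-:6][N+:7]#[C:5]c1ccc(-c2ccccn2)o1.[N:9]#[N:2]`.

As drawn, from left to right, this step is a loss of dinitrogen from a 2-substituted tetrazole to a nitrile imine.

Where do these two bonds lie in the reactant? Its tetrazole ring has five members: four nitrogens and one carbon. Read from the nitrogen that bears the methyl group, the ring runs N6, N9, N2, C5, N7 and back to N6. The two breaking bonds stand on either side of the N9-N2 link, and N7 bridges C5 and N6 on the opposite side of the ring. No two labelled atoms that are apart in the reactant become bonded in the products.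

What sits at the reacting atoms? N6 bears the methyl group. C5 bears a furan ring through a carbon next to the furan oxygen. The other carbon next to that oxygen holds a pyridine ring, joined through the carbon next to the pyridine nitrogen. N9, N2 and N7 bear no substituent.

What is new in the products? N9 and N2 leave as `N#N`, with a triple bond between them. The other product, `C[N-:6][N+:7]#[C:5]c1ccc(-c2ccccn2)o1`, is an open chain: C5 is triple-bonded to N7, which carries a formal positive charge, and N6 carries a formal negative charge beside its methyl group.

Geometries from B3LYP-D3(BJ)/def2-SVP; on them electronic energies in the gas phase, barriers from the reactant at its lowest located minimum.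

Between M06-2X/def2-TZVP and ωB97M-V/def2-TZVP this step's barrier moves by +0.8 kcal/mol: from 50.6 kcal/mol to 51.4 kcal/mol. Computed alike, 274 steps of its class show a median move of +1.1 kcal/mol; eight of ten of those steps lie between +0.6 kcal/mol and +1.8 kcal/mol: this step lies inside that span. On a next step computed alike the M06-2X/def2-TZVP barrier and the class's median together estimate the barrier that ωB97M-V/def2-TZVP would give, allowance 0.7 kcal/mol: in the class itself that held for eight of ten or more of the steps. Left as it stands, this step's 50.6 kcal/mol at M06-2X/def2-TZVP lies 0.8 kcal/mol from its barrier at ωB97M-V/def2-TZVP; once the median is added the distance is 0.3 kcal/mol (the sum: 51.7 kcal/mol): within the allowance. This step belongs to the 274 steps counted.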